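`COc1ccc([C:5]#[N+:1][CH2-:3])cc1.C[C:9]#[CH:8]>>COc1ccc([C:5]2=[N:1][CH2:3][C:9](C)=[CH:8]2)cc1`

`COc1ccc([C:5]#[N+:1][CH2-:3])cc1.CS[C:9]#[CH:8]>>COc1ccc([C:5]2=[N:1][CH2:3][C:9](SC)=[CH:8]2)cc1`

The two reactions shown share their class: either one, taken from left to right as drawn, is a 1,3-dipolar cycloaddition of a nitrile ylide to an alkyne.

The same nitrile ylide, `COc1ccc([C:5]#[N+:1][CH2-:3])cc1`, stands on the left-hand side of the methyl member and of the methylthio member. Its para-methoxyphenyl ring is attached to C5, which is triply bonded to a positively charged N1, and N1 is attached to C3, a methylene carbon bearing the negative charge. Beside it stands a terminal alkyne, `C[C:9]#[CH:8]` in the methyl member and `CS[C:9]#[CH:8]` in the methylthio member; in each, C8 carries a hydrogen and C9 carries the substituent.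

Each right-hand side is one molecule, `COc1ccc([C:5]2=[N:1][CH2:3][C:9](C)=[CH:8]2)cc1` in the methyl member and `COc1ccc([C:5]2=[N:1][CH2:3][C:9](SC)=[CH:8]2)cc1` in the methylthio member, and it contains a five-membered ring. Two bonds form in both members, C5-C8 and C3-C9, and they close the ring through C5, N1, C3, C9 and C8. Of the bonds on the left, none breaks. The triple bond between C8 and C9 is gone, and a double bond joins these atoms on the right. The carbon-nitrogen triple bond of the ylide is also gone, and a carbon-nitrogen double bond stands in the ring. The formal charges on N1 and C3 have disappeared as well.

One group is changed: a methyl group on C9 in the methyl member, a methylthio group attached through its sulfur to C9 in the methylthio member. On the left-hand side this group stands on the alkyne carbon C9, and on the right-hand side it stands on the ring carbon C9, so on each side it is directly on an atom whose bonds change.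

Right-hand side less left-hand side, taken between the separate, relaxed molecules of the two sides: that is either member's reaction energy; the four numbers rest on the structures optimised at B3LYP-D3(BJ)/def2-SVP, on which the harmonic frequencies are computed at the same level; the level B3LYP-D3(BJ)/def2-SVP and the gas phase are common to the four reaction energies; a difference of 1.0 kcal/mol or less is too close to call; above that, the lower reaction energy is the more negative or less positive one; in the zero-point-corrected energy each molecule's electronic energy is raised by the zero-point energy of its harmonic vibrations.

The methyl member has a reaction energy of -91.8 kcal/mol in electronic energy, the methylthio member one of -96.5 kcal/mol: the methylthio member is lower in reaction energy by 4.7 kcal/mol.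

In the zero-point-corrected energy, -86.1 kcal/mol is computed as the reaction energy of the methyl member, -90.8 kcal/mol as that of the methylthio member; the difference comes to 4.7 kcal/mol, and the lower value belongs to the methylthio member.

The difference, the methylthio member's reaction energy less the methyl member's, is what a formal exchange would cost or give: the methylthio member's reaction forwards together with the methyl member's backwards.

The shifts from electronic energy to the zero-point-corrected energy are +5.7 kcal/mol (the methyl member) and +5.7 kcal/mol (the methylthio member); the difference is -4.7 kcal/mol both times: unchanged to the tenth.

From 305 reactions of this class 330 pairs were formed and counted: one reaction energy shifts by 5.7 kcal/mol and a pair's difference by 0.1 kcal/mol (median sizes); in eight pairs out of ten the difference changes by 0.5 kcal/mol at most; a lower member can be named in electronic energy in 193 pairs: in the zero-point-corrected energy the same member is lower in 187, the other in none, and the call is too close in 6; this pair is one of the pairs counted for the class.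

Looking ahead to the next pair of this class, the difference in electronic energy serves as the estimate in the zero-point-corrected energy, to within 0.5 kcal/mol eight times out of ten; the ranking is kept in 187 of 193 ranked pairs; one reaction energy alone shifts by 5.7 kcal/mol in the median, at least double the 0.1 kcal/mol of a difference; agreement between the two settings is counted; the accuracy of the harmonic treatment is a separate matter.

The rule holds exactly here: the difference is the same to the tenth at both settings; the ranking is the same both times: the methylthio member lies lower in electronic energy and in the zero-point-corrected energy.

How often such an estimate holds was counted on some computed cases of the class; for further cases it may hold less often.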